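The 4-cyanophenyl member: `N#Cc1ccc(/[CH:8]=[CH:4]/[CH2:3][B:6](Cl)Cl)cc1>>N#Cc1ccc([C@H:8]([CH:4]=[CH2:3])[B:6](Cl)Cl)cc1`

The trimethylsilyl member: `C[Si](C)(C)/[CH:8]=[CH:4]/[CH2:3][B:6](Cl)Cl>>C[Si](C)(C)[C@H:8]([CH:4]=[CH2:3])[B:6](Cl)Cl`

As drawn, from left to right, either reaction is a 1,3-borotropic shift of an allylboron compound.

The single change between the two structures is the group on C8: the 4-cyanophenyl member carries a 4-cyanophenyl group there, and the trimethylsilyl member carries a trimethylsilyl group. In the first, C8 is bonded to a carbon of a six-membered aromatic ring, with the cyano group at the opposite ring position; in the second, C8 is bonded directly to silicon, which bears three methyl groups. The remainder of each reactant is the same. A three-carbon chain runs from C3 through C4 to C8, with a trans double bond between C4 and C8. C3 is a methylene carbon bonded to the boron atom B6, which also bears two chlorine atoms. In both reactions, B6-C8 forms and B6-C3 breaks. In the same step, C3-C4 rises to a double bond and C4-C8 drops to a single bond. The varied group therefore stands on a reacting atom, the one that gains the bond to boron, and it stays attached there. In each product, C8 is a stereocentre bonded to hydrogen, B6, C4 and the varied group, and C3 is the methylene end of a terminal alkene.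

Which barrier is the lower is said only for gaps over 1.0 kcal/mol; the two barriers have one kind of zero: the reactant at its lowest located minimum; both kinds of energy are asked on one set of geometries, optimised at B3LYP-D3(BJ)/def2-SVP, with the harmonic frequencies from there; every barrier below is computed at B3LYP-D3(BJ)/def2-SVP in the gas phase; to get the zero-point-corrected energy, the harmonic vibrations' zero-point energy is added to the electronic energy.

In electronic energy, the 4-cyanophenyl member has a barrier of 26.3 kcal/mol and the trimethylsilyl member one of 21.2 kcal/mol; between the two lies a gap of 5.1 kcal/mol, the trimethylsilyl member being the lower.

In the zero-point-corrected energy the barrier is 25.8 kcal/mol for the 4-cyanophenyl member and 21.0 kcal/mol for the trimethylsilyl member; between the two lies a gap of 4.8 kcal/mol, the trimethylsilyl member being the lower.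

Going from electronic energy to the zero-point-corrected energy, the barrier of the 4-cyanophenyl member moves by -0.5 kcal/mol, that of the trimethylsilyl member by -0.2 kcal/mol: the gap (the trimethylsilyl member's barrier less the 4-cyanophenyl member's) goes from -5.1 kcal/mol to -4.8 kcal/mol and so moves by 0.3 kcal/mol.

For the 90 pairs counted in this class, which 91 reactions make up, the sizes of the moves have these medians: 0.7 kcal/mol for a barrier, 0.2 kcal/mol for a gap; for eight of ten gaps the move is 0.4 kcal/mol or less; where the gap is called in electronic energy, in 56 pairs, the order holds in the zero-point-corrected energy in 54, turns in none and is too close to call in 2; this pair is among those counted.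

Turning to a further pair of the class, the estimate of the gap in the zero-point-corrected energy is the gap in electronic energy, to within 0.4 kcal/mol in eight cases of ten; against a gap's 0.2 kcal/mol, a barrier's own median move is 0.7 kcal/mol: twice as much or more; these numbers are on the change of the kind of energy alone, not on how true the harmonic treatment is.

This pair's own move of the gap, 0.3 kcal/mol, lies within the 0.4 kcal/mol of eight in ten; the trimethylsilyl member has the lower barrier in electronic energy and in the zero-point-corrected energy alike: the order holds.

How often such an estimate holds was counted on some computed cases of the class; for further cases it may hold less often.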